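Here is the step, with the bonds to make and to break labelled on it: `C1N[C@@:2]1([CH:8]=[O:7])[CH2:5][OH:4]>>C1N/[C:2]1=[CH:8]\[OH:7].[O:4]=[CH2:5]`. A hydrogen-oxygen bond forms, a carbon-carbon bond breaks, a hydrogen-oxygen bond breaks, a carbon-carbon single bond becomes a double bond, a carbon-oxygen single bond becomes a double bond and a carbon-oxygen double bond becomes a single bond: this step and the other members of its class, steps that start from one molecule, taken from two public data sets and computed anew, share this pattern of bonds. For the class it counts which bonds change and which of them share an atom, nothing else in the molecule; no member has more than 10 non-hydrogen atoms.

Take those bonds by their labels: O7-H4 forms, O4-H4 breaks, C5-C2 breaks. What are you starting from? One molecule, an aziridine, which is a three-membered ring of two carbons and one nitrogen, with a hydrogen on the nitrogen. Which atom carries the reacting groups? C2, a ring carbon with no hydrogen on it, drawn as a stereocentre. Its four neighbours are the ring nitrogen, the ring methylene carbon and two side chains. One side chain is an aldehyde group, C8 double-bonded to O7. The other is a hydroxymethyl group, C5 carrying O4, with H4 on O4.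

Where does H4 go? From O4 to O7, the oxygen of the aldehyde group. At the saddle point the reacting atoms C2, C5, O4, H4, O7 and C8 form a ring of six atoms.

What comes off? C5 parts from C2 and keeps O4: O4-C5 rises to a double bond, and this fragment is formaldehyde. What remains is an enol. C2-C8 rises to a double bond, C8-O7 drops to a single bond, and C8 now bears a hydroxyl group.

B3LYP-D3(BJ)/def2-SVP for energies, geometries and harmonic frequencies alike, an ideal gas at 298.15 K and 1 atm; in this class one molecule passes through the saddle point, and barriers count from the minimum at the reactant end of the path. To the electronic barrier are added the changes in zero-point energy and thermal enthalpy and the entropy term, which is minus the temperature times the change in entropy. This step has an electronic barrier of 47.5 kcal/mol; in free energy it stands at 43.3 kcal/mol: a correction of -4.2 kcal/mol. Among 31 steps of this class the correction runs from -4.3 kcal/mol to -1.4 kcal/mol in four cases of five, with -3.6 kcal/mol as its median; the step told here lies inside that range. A margin of 2.2 kcal/mol around the electronic barrier less 3.6 kcal/mol took in at least four in five of these steps: keep it for a further step. Checked on this step itself: 43.9 kcal/mol from the rule, 43.3 kcal/mol from the calculation, a distance of 0.6 kcal/mol, inside the margin.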